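A: We begin at the reactant end, where every bond stands as drawn: `CO[C:6]1=[N:8][C@H:4](c2ccc(F)cc2)[CH2:3]1`. The other side of the step is `CO[C:6](/[N:8]=[CH:4]\c1ccc(F)cc1)=[CH2:3]`.

B: Read the left-hand structure for me.

A: It holds a four-membered ring. The atoms of that ring are C3, C4, N8 and C6. C6 carries the methoxy group and a double bond to N8. C4 carries the fluorophenyl group and one hydrogen. C3 is a methylene group, bonded to C4 and to C6.

B: And the right-hand structure?

A: The four-membered ring is gone, and an open chain stands in its place. C3 is now a methylene end, bonded to C6 alone. C6 still carries the methoxy group and is joined to N8, and N8 is joined to C4, which still carries the fluorophenyl group and its hydrogen.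

B: Does any hydrogen move?

A: No. C3 has two hydrogens on both sides, and C4 has one on both sides. The methoxy group and the aryl ring keep their bonds as drawn.

B: What about the stereocentre?

A: On the left, C4 has four different neighbours: N8, C3, a carbon of the aryl ring and a hydrogen. On the right, C4 has three neighbours, and the drawing fixes the geometry about its double bond to N8.

B: Which bonds change between the two drawings?

A: C3-C4 breaks. C3-C6 rises to a double bond. N8-C4 rises to a double bond. C6-N8 drops to a single bond. One bond breaks, and the other three change their order. Nothing forms between atoms that were apart on the left.

A: The step drawn here, read from left to right, is a four-electron ring opening of a 1-azetine.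

B: Then three things are open. How many stages does the path have, where does the transition state lie, and how high does it stand? I also want to know what remains of the breaking bond at the top.

A: We need a common footing for the numbers. For the energies, barriers are counted from the minimum at the reactant end of the path; unless something else is named they are given in electronic energy, in the gas phase, at B3LYP-D3(BJ)/def2-SVP. For the bonds, bond orders are Wiberg bond orders in the IAO basis.

B: Take the stages.

A: The path has a single stage.

B: And the transition state, where does it lie?

A: Judged by how far the bond changes have come, the transition state is central. Look at C3-C4 at the saddle point. At 44% of the stretch of the path in which the bonds change the electronic energy at B3LYP-D3(BJ)/def2-SVP in the gas phase is 36.8 kcal/mol above the minimum at the reactant end of the path, with C3-C4 at 2.23 Å (bond order 0.49).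

B: Give me the barrier at both levels.

A: The calculation gives a barrier of 36.8 kcal/mol in electronic energy above the minimum at the reactant end of the path at B3LYP-D3(BJ)/def2-SVP in the gas phase. Beside it stands a barrier of 42.6 kcal/mol in electronic energy above the minimum at the reactant end of the path at ωB97M-V/def2-TZVP//B3LYP-D3(BJ)/def2-SVP in the gas phase.

B: Move on past the transition state. What remains of C3-C4 near the close of the stretch in which the bonds change?

A: Stay with that bond and its energy. At 98% of the stretch of the path in which the bonds change the electronic energy at B3LYP-D3(BJ)/def2-SVP in the gas phase is 14.1 kcal/mol above the minimum at the reactant end of the path, with C3-C4 at 2.74 Å (bond order 0.09). The point at 98% of that stretch is not the path's end: its energy stands 9.8 kcal/mol above the minimum at the product end of the path. The step as a whole carries a 4.3 kcal/mol reaction energy in electronic energy between the minima at the two ends of the path at B3LYP-D3(BJ)/def2-SVP in the gas phase.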